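Both reactions keep the same partner, `[BH3-][NH2+]COC`, and the same reacting atoms. I start from one member as drawn: `COC[NH2+:1][BH3-:8].COC(OC)[CH:4]=[O:9]>>COC[NH:1][BH2:8].COC(OC)[CH2:4][OH:9]`. I read it off. H1 goes from N1 to O9. H8 goes from B8 to C4. H1-O9 and H8-C4 form, and H1-N1 and B8-H8 break, all in the same step. C4-O9 drops to a single bond.

Now the one change. The group on C4 is dimethoxymethyl in `COC([CH:4]=[O:9])OC` and 3-fluorophenyl in `[O:9]=[CH:4]c1cccc(F)c1`. C4 is the carbonyl carbon, and it gains a bond to the former H8. The change therefore sits directly on a reacting atom. I write down what is open. How high is the barrier in each member? Which bonds at the transition state differ between the two? Where does the step end in each?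

I take the barriers now: here the level is ωB97M-V/def2-TZVP//B3LYP-D3(BJ)/def2-SVP in the gas phase, energies are told in electronic energy and a barrier is measured from the separated molecules, save where something else is named. Going from the 3-fluorophenyl member to the dimethoxymethyl member lowers the barrier in electronic energy above the separated molecules at ωB97M-V/def2-TZVP//B3LYP-D3(BJ)/def2-SVP in the gas phase by 3.9 kcal/mol, from 5.9 kcal/mol to 2.0 kcal/mol.

On to the two transition states, one bond at a time. By bond order is meant the Wiberg bond order in the IAO basis, at B3LYP-D3(BJ)/def2-SVP. The group stands on C4. The bond to ask about now is H8-C4. How long is it in each member? H8-C4 at the transition state of the 3-fluorophenyl member, 1.36 Å, is shorter than that bond at the transition state of the dimethoxymethyl member, 1.42 Å. How does it stand against the breaking bonds in the 3-fluorophenyl member? H8-C4 is further along than H1-N1 at the transition state of the 3-fluorophenyl member, and at the transition state of the 3-fluorophenyl member, B8-H8 and H8-C4 are about equally far along. I ask the same of the dimethoxymethyl member. At the transition state of the dimethoxymethyl member, H1-N1 is less advanced than H8-C4, and B8-H8 and H8-C4 are about equally far along at the transition state of the dimethoxymethyl member.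

O9 sits next to C4 and takes up H1. I move to H1-O9. H1-O9 at the transition state of the dimethoxymethyl member, 1.42 Å, is longer than that bond at the transition state of the 3-fluorophenyl member, 1.35 Å. I place it within the 3-fluorophenyl member. At the transition state of the 3-fluorophenyl member, H1-O9 is less advanced than H8-C4, and H1-O9 and H1-N1 are about equally far along at the transition state of the 3-fluorophenyl member.

H1 has a second contact, to N1. I check H1-N1 next. H1-N1 at the transition state of the dimethoxymethyl member, 1.12 Å, is shorter than that bond at the transition state of the 3-fluorophenyl member, 1.16 Å.

B8-H8 remains. How does it stand against H1-N1? At the transition state of the 3-fluorophenyl member, H1-N1 is less advanced than B8-H8, and at the transition state of the dimethoxymethyl member, B8-H8 is further along than H1-N1. I set the two members side by side on this bond and on the whole step: the two members are about the same in the B8-H8 distance, the mean share of their change in bond order that the four forming and breaking bonds have made and the synchronicity, all at the transition state. Where on the path do they stand? The transition state is early in both members.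

Where does the step end? The reaction energy in electronic energy between the separate, relaxed molecules of the two sides at ωB97M-V/def2-TZVP//B3LYP-D3(BJ)/def2-SVP in the gas phase for the 3-fluorophenyl member, -20.5 kcal/mol, is higher than that for the dimethoxymethyl member, -28.3 kcal/mol.

One question is left. What does the H1-O9 distance at the transition state do beside the barrier?

In this pair the lower barrier in electronic energy above the separated molecules at ωB97M-V/def2-TZVP//B3LYP-D3(BJ)/def2-SVP in the gas phase goes with the longer H1-O9 distance at the transition state.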